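The forecaster could see the two reactants, the product, the bonds that change, the level and the medium; it could see no number of the calculation. The reaction as drawn is `Cl[C:6]([CH:3]=[C:4]=[O:10])=[O:7].[CH:5]#[CH:8]>>Cl[c:6]1[cH:3][c:4](=[O:10])[cH:8][cH:5][o:7]1`. The step drawn here, read from left to right, is a [4+2] cycloaddition of an alpha-oxoketene with an alkyne to a 4H-pyran-4-one. Partner A is `[O:10]=[C:4]=[CH:3][C:6](=[O:7])Cl`, which bears C3, C4, C6, O7 and O10, and partner B is `[CH:5]#[CH:8]`, which bears C5 and C8. Two bonds form, O7-C5 and C4-C8. In partner A the chain of four atoms O7, C6, C3 and C4 runs from the carbonyl oxygen to the ketene carbon, and C6 bears the chlorine on both sides of the arrow. The drawn product holds a six-membered ring with one ring oxygen and a ring carbonyl. As drawn, O7-C6 drops to a single bond, C6-C3 rises to a double bond, C3-C4 drops to a single bond and C5-C8 drops from a triple to a double bond. O10 stays on C4, and C5 and C8 each keep their hydrogen.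

The forecaster judged C4 to be the electrophilic site of partner A. It thought O7 a weak nucleophile toward an unpolarised alkyne. Ring closure should therefore run with a carbon-carbon lead and an oxygen-carbon lag. C4-C8 should stand close at the transition state, and O7-C5 should stay a long contact. The forecaster reasoned that acetylene was an unactivated and poor partner. It argued that the transition state demanded a bent alkyne and a twisted ketene. The barrier from the encounter complex should carry that cost, and the forecaster guessed a figure for it. A distance for each forming bond was guessed as well. The two distances were thought to place the transition state roughly midway between reactant and product, so the forecaster judged it central.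

The calculation locates a transition state with a single imaginary frequency of 460i cm-1. How far apart do the forming centres stand there? The carbon-carbon contact comes first: the structure has C4-C8 at 2.02 Å at the transition state. The forecast of 2.05 Å for C4-C8 was 0.03 Å too long, which counts as a hit. The carbon-oxygen contact appears as O7-C5 at 2.21 Å. The forecast of 2.50 Å for O7-C5 was 0.29 Å too long. The new ring then carries O7-C5 at 1.36 Å at the product end of the path and C4-C8 at 1.48 Å.

Charges are IAO charges and bond orders are Wiberg bond orders in the IAO basis, at B3LYP-D3(BJ)/def2-SVP. What do the bonds look like at the saddle point? The forming pair shows a bond order of 0.38 for C4-C8 at the transition state and a bond order of 0.17 for O7-C5. Along the chain of partner A stand a bond order of 1.67 for O7-C6, a bond order of 1.25 for C6-C3 and a bond order of 1.40 for C3-C4. The two carbons of partner B share a bond order of 2.52 for C5-C8. C4-C8 has covered 35% of the way to its product bond order, and O7-C5 has covered 16% of the way to its product bond order. The two forming bonds have made 26% of their change in bond order on average, with a synchronicity of 0.61 at the transition state. The blind forecast that the transition state would be central does not hold: the saddle point is early. Along the path C4-C8 changes before O7-C5, and along the path the bonds change in one stage. C4-C8 makes up 75% of the stretching of the two forming bonds in the imaginary mode, and O7-C5 makes up 25% of the stretching of the two forming bonds in the imaginary mode.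

In which direction does charge move between the partners? The gap from the HOMO of partner A to the LUMO of partner B at B3LYP-D3(BJ)/def2-SVP, 8.9 eV, is larger than the gap from the HOMO of partner B to the LUMO of partner A at B3LYP-D3(BJ)/def2-SVP, 5.6 eV. Partner B has given up 0.18 e of charge at the transition state, and partner A has taken up 0.18 e of charge at the transition state.

What remains is the energy of the step. What follows is free energy (low modes after Grimme, 1 M) at ωB97M-V/def2-TZVP on geometries from B3LYP-D3(BJ)/def2-SVP in the gas phase wherever nothing else is named, with each barrier counted from the complex of the two partners. What does reshaping each partner cost? The electronic distortion energy of partner A at B3LYP-D3(BJ)/def2-SVP in the gas phase, 19.4 kcal/mol, is larger than that of partner B, 9.4 kcal/mol. Against this stands an electronic interaction energy of -12.2 kcal/mol between the two distorted partners at the transition state at B3LYP-D3(BJ)/def2-SVP in the gas phase. The overall step has a reaction energy in free energy (low modes after Grimme, 1 M) between the minima at the two ends of the path at ωB97M-V/def2-TZVP//B3LYP-D3(BJ)/def2-SVP in the gas phase that comes to -36.6 kcal/mol. How high is the climb to the saddle point? The electronic profile has a barrier of 16.7 kcal/mol in electronic energy above the separated molecules at B3LYP-D3(BJ)/def2-SVP in the gas phase. In free energy the step has a barrier of 29.0 kcal/mol in free energy (low modes after Grimme, 1 M) above the complex of the two partners at ωB97M-V/def2-TZVP//B3LYP-D3(BJ)/def2-SVP in the gas phase. The blind forecast of 27.0 kcal/mol for the barrier in free energy (low modes after Grimme, 1 M) above the complex of the two partners at ωB97M-V/def2-TZVP//B3LYP-D3(BJ)/def2-SVP in the gas phase was 2.0 kcal/mol too low, which counts as a hit.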